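`CC[C:4](C)=[N+:2]=[N-:7].CS[CH:1]=[CH2:3]`

Two bonds have to be made: C4-C3 forms, and N7-C1 forms. That is what the drawn structures demand, and a sceptic wants every further claim backed by a number.

The partners are `CC[C:4](C)=[N+:2]=[N-:7]` and `CS[CH:1]=[CH2:3]`. In the diazo compound, C4 carries a methyl and an ethyl group and is drawn with a double bond to N2, which bears the positive formal charge; N7, at the end of the chain, bears the negative one. In the alkene, C1 carries the methylthio group and C3 is the methylene end. The product is `CC[C@@:4]1(C)[N:2]=[N:7][C@@H:1](SC)[CH2:3]1`. Reading round its ring gives C4, N2, N7, C1 and C3, so a ring of five atoms has closed. Within that ring C4-N2 drops to a single bond and C3-C1 drops to a single bond. N2 and N7 are drawn with a double bond between them on both sides of the arrow.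

What has to be known beyond the drawing? How high is the barrier? Where on the path does the transition state lie? Does the path run through one stage or through several? And how do the two new bonds stand at given points of the way?

Nothing can be said of bond change until the measure is fixed: by bond order is meant the Wiberg bond order in the IAO basis. The same goes for energies: energies are given in electronic energy at B3LYP-D3(BJ)/def2-SVP in the gas phase, unless something else is named, and a barrier is counted from the complex of the two partners.

The question of stages comes up as soon as two bonds are to be made in a single step, and here the path runs in one stage. The reacting atoms form a ring of five atoms at the saddle point. As for its place, the transition state lies at 36% of the stretch of the path in which the bonds change. A percentage alone is a bare figure, and the calculation adds a judgement: judged by how far the bond changes have come, the transition state is early.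

Now the height. The saddle point stands for a barrier of 13.5 kcal/mol in electronic energy above the complex of the two partners at B3LYP-D3(BJ)/def2-SVP in the gas phase. A sceptic asks at once what a second method makes of the same geometry, and the single-point energy amounts to a barrier of 15.0 kcal/mol in electronic energy above the complex of the two partners at ωB97M-V/def2-TZVP//B3LYP-D3(BJ)/def2-SVP in the gas phase.

Next, the two carbon ends of the alkene and what they are closing on. What are the distances from C3 to C4 and from C1 to N7 beyond the saddle point, and what is the energy there? In the calculation, at 50% of the stretch of the path in which the bonds change the electronic energy at B3LYP-D3(BJ)/def2-SVP in the gas phase is 10.7 kcal/mol above the complex of the two partners, with C4-C3 at 2.02 Å (bond order 0.58), N7-C1 at 2.24 Å (0.43).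

Each new bond also has its own mark on the path. For the carbon-carbon bond, C4-C3 reaches half of its change at 44% of the stretch of the path in which the bonds change. For the nitrogen-carbon bond, N7-C1 reaches half of its change at 55% of that stretch.

What remains is the product end. The things to look at there are the lengths of the two new ring bonds, their bond orders, and the energy against the complex. The computed path shows that at 99% of the stretch of the path in which the bonds change the electronic energy at B3LYP-D3(BJ)/def2-SVP in the gas phase is 23.2 kcal/mol below the complex of the two partners, with C4-C3 at 1.58 Å (bond order 0.95), N7-C1 at 1.66 Å (0.88).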